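`CC[c:8]1o[cH:7][cH:2][cH:1]1.C[C:9](C(=O)C(F)(F)F)=[CH2:3]`

Six reacting atoms, C8, C1, C2, C7, C9 and C3, form the ring at the saddle point of this step: `CC[c:8]1o[cH:7][cH:2][cH:1]1.C[C:9](C(=O)C(F)(F)F)=[CH2:3]>>CC[C@:8]12O[C@H:7]([CH:2]=[CH:1]1)[C@@:9](C)(C(=O)C(F)(F)F)[CH2:3]2`. In the diene `CC[c:8]1[cH:1][cH:2][cH:7]o1` a five-membered ring holds one oxygen atom, bonded to C7 and C8, and C8 carries the ethyl group. In the partner `[CH2:3]=[C:9](C)C(=O)C(F)(F)F`, C9 carries a methyl group and the trifluoroacetyl group, and C3 is a methylene end. The step drawn here, read from left to right, is a Diels-Alder reaction. Two bonds form, C8-C3 and C7-C9. C1-C2 rises to a double bond, while C8-C1, C2-C7 and C3-C9 each drop to a single bond. The oxygen atom stays bonded to C7 and C8 and bridges them in the product. The transition state is exo, with the trifluoroacetyl group as reference group, and s-cis.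

The saddle point and the minima on both sides were optimised at B3LYP-D3(BJ)/def2-SVP; each further level is a single point on those geometries. How high is the barrier at the geometry's own level? What do the two single points give for the same saddle point? How far does each of them lie from the first value?

Here the level is B3LYP-D3(BJ)/def2-SVP in the gas phase, energies are told in electronic energy and a barrier is measured from the separated molecules, save where something else is named. To reach the saddle point, the two molecules have to cross a barrier of 11.3 kcal/mol at B3LYP-D3(BJ)/def2-SVP in the gas phase, in electronic energy, above the separated molecules. The first single point on these structures gives a barrier of 12.8 kcal/mol at M06-2X/6-31G(d)//B3LYP-D3(BJ)/def2-SVP in the gas phase, in electronic energy, above the separated molecules. The second single point gives a barrier of 17.0 kcal/mol at M06-2X/def2-TZVP//B3LYP-D3(BJ)/def2-SVP in the gas phase, in electronic energy, above the separated molecules.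

Now the two ends of the step. The optimised minima yield a reaction energy of -7.3 kcal/mol at B3LYP-D3(BJ)/def2-SVP in the gas phase, in electronic energy, between the separate, relaxed molecules of the two sides. The first single point yields a reaction energy of -13.4 kcal/mol at M06-2X/6-31G(d)//B3LYP-D3(BJ)/def2-SVP in the gas phase, in electronic energy, between the separate, relaxed molecules of the two sides. The second yields a reaction energy of -7.0 kcal/mol at M06-2X/def2-TZVP//B3LYP-D3(BJ)/def2-SVP in the gas phase, in electronic energy, between the separate, relaxed molecules of the two sides.

What remains is the distance between the barriers. For the first single point, from B3LYP-D3(BJ)/def2-SVP to M06-2X/6-31G(d)//B3LYP-D3(BJ)/def2-SVP the barrier, counted from the separated molecules, rises by 1.5 kcal/mol; both barriers are in electronic energy in the gas phase. For the second, from B3LYP-D3(BJ)/def2-SVP to M06-2X/def2-TZVP//B3LYP-D3(BJ)/def2-SVP the barrier, counted from the separated molecules, rises by 5.7 kcal/mol; both barriers are in electronic energy in the gas phase.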